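In diazoacetone, `CC(=O)[CH:3]=[N+:1]=[N-:4]`, C3 carries one hydrogen and an acetyl group, whose carbonyl carbon is bonded directly to C3. C3 is doubly bonded to N1, which bears the formal positive charge. N1 is doubly bonded in turn to the terminal nitrogen N4, which bears the formal negative charge. The alkene, methallyl methyl ether, `COC[C:2](C)=[CH2:8]`, has its double bond between C2 and C8. C8 is a methylene end with two hydrogens and no other group. C2 bears no hydrogen: it carries a methyl group and a methoxymethyl group, and the ether oxygen of that group stands one carbon away from C2.

The whole change is `CC(=O)[CH:3]=[N+:1]=[N-:4].COC[C:2](C)=[CH2:8]>>COC[C@@:2]1(C)[C@@H:3](C(C)=O)[N:1]=[N:4][CH2:8]1`. Two new bonds form in this one step: C3-C2 forms between the diazo carbon and the substituted alkene carbon, and N4-C8 forms between the terminal nitrogen and the methylene end. C3-N1 drops to a single bond, and C2-C8 drops to a single bond. N1 and N4 are drawn doubly bonded in the diazo compound and in the product alike.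

The product, `COC[C@@:2]1(C)[C@@H:3](C(C)=O)[N:1]=[N:4][CH2:8]1`, is a pyrazoline, a neutral ring of five atoms with two adjacent nitrogens and no formal charges. Read around the ring, the atoms run C3, N1, N4, C8, C2 and back to C3. Each group ends up on the atom that bore it in the reactants. The acetyl group and the hydrogen remain on C3, which is now a ring carbon between N1 and C2. The methyl and methoxymethyl groups remain on C2, which is now a quaternary ring carbon between C3 and C8. C8 is a ring methylene between C2 and N4. The product is drawn with a defined configuration at both C2 and C3.

This reaction's class has a card, which rests on 55 reactions of our own computing; each is, as drawn, a 1,3-dipolar cycloaddition of a diazo compound to an alkene, and has a path that joins its two ends; all of them are computed here along the path that bonds the substituted carbon of the alkene to the carbon end of the dipole, pair a diazo compound with a 1,1-disubstituted alkene, and vary in the group on the diazo carbon and in the second group on the carbon that bears a methyl group. At ωB97M-V/def2-TZVP//B3LYP-D3(BJ)/def2-SVP in the gas phase, all energies are electronic; a barrier counts from the separated molecules. On the card the middle eight tenths of the barriers run from 13.5 kcal/mol to 24.3 kcal/mol, around a median of 18.8 kcal/mol. With each member left out in turn, the median of the others misses its barrier by 3.3 kcal/mol on the mean and comes within two kcal/mol for 47% of them. The card's estimate for this reaction, made without it, comes to 18.7 kcal/mol. Its calculated barrier is 21.7 kcal/mol. Against the card's middle eight tenths this barrier lies inside the span. At 3.0 kcal/mol too low, the estimate's miss is about as large as the card's mean error of 3.3 kcal/mol. At the saddle point, for C3-C2 the card's middle eight tenths run from 2.23 Å to 2.31 Å, the card's estimate is 2.27 Å, the calculated length 2.27 Å; for N4-C8 the card's middle eight tenths run from 2.04 Å to 2.27 Å, the card's estimate is 2.13 Å, the calculated length 2.12 Å. Judged by how far the bond changes have come, the transition state is early.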